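Start with what you can see in the drawings, `[O-:2][N+:3]#[C:6]Cl` and `CO[C:7]1=[CH:4]CCCC1=O`. In the small partner, a chlorine sits on C6. That carbon is tied to N3, which carries a positive formal charge, and N3 is tied to O2, which carries the negative one. So this partner offers two reactive ends, C6 and O2, with N3 between them.

Now look at the ring partner, a six-membered ring with one carbon-carbon double bond, C7 to C4. The two ends of that double bond carry quite different groups. C7 bears the methoxy group and stands directly next to the ring ketone. C4 bears one hydrogen and is joined to a ring methylene.

What can these two molecules do? C6 and O2 must each find one end of the double bond, and there are two ways of arranging that. Path 1 joins C6 to C7 and O2 to C4: `Cl[C:6]#[N+:3][O-:2].CO[C:7]1=[CH:4]CCCC1=O>>CO[C@@:7]12C(=O)CCC[C@@H:4]1[O:2][N:3]=[C:6]2Cl`. Path 2 swaps the partners, joining C6 to C4 and O2 to C7: `Cl[C:6]#[N+:3][O-:2].CO[C:7]1=[CH:4]CCCC1=O>>CO[C@@:7]12C(=O)CCC[C@@H:4]1[C:6](Cl)=[N:3][O:2]2`. On either path, C4-C7 drops to a single bond, N3-C6 drops from a triple to a double bond, and the reacting atoms form a ring of five atoms at the transition state.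

Compare the two products as drawn, and you see what the choice means for C7. On path 1, C7 keeps its methoxy oxygen and gains a carbon neighbour, C6, with the chlorine on it, while O2 ends up on C4. On path 2, C7 carries two oxygens, the methoxy oxygen and O2, and the carbon with the chlorine ends up on C4.

What would you make of this from the drawings alone? The forecaster reasoned that orbitals would matter here beyond charges. It thought that the largest coefficient of the double bond would sit at C4. It argued that the large end of the dipole would be C6 and that C6 would pair with C4. The forecaster judged that C7 would be an awkward site for a new carbon-carbon bond. It reasoned that the slender oxygen would reach C7 with less trouble. It thought that a carbon bearing two oxygens at C7 would gain from their lone pairs. The forecaster expected that path 2 would have the lower barrier and that the margin over path 1 would be clear.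

The level is ωB97M-V/def2-TZVP//B3LYP-D3(BJ)/def2-SVP in the gas phase and the energies are given in electronic energy, unless something else is named; a barrier is counted from the separated molecules. On the ordering of the two paths, the blind forecast that path 2 would have the lower barrier holds: the barrier in electronic energy above the separated molecules at ωB97M-V/def2-TZVP//B3LYP-D3(BJ)/def2-SVP in the gas phase on path 1, 9.7 kcal/mol, is higher than that on path 2, 7.9 kcal/mol. The blind forecast of 4.0 kcal/mol for the gap by which path 2 would lie below the other, both barriers taken in electronic energy above the separated molecules at ωB97M-V/def2-TZVP//B3LYP-D3(BJ)/def2-SVP in the gas phase, came out 2.2 kcal/mol too large.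

In the calculation, path 2 is favoured over path 1, of the paths computed, and the barrier in electronic energy above the separated molecules at ωB97M-V/def2-TZVP//B3LYP-D3(BJ)/def2-SVP in the gas phase of path 1 lies 1.8 kcal/mol above that of path 2.

What do the two saddle points look like? Bond orders are Wiberg bond orders in the IAO basis, at B3LYP-D3(BJ)/def2-SVP. Take path 1 to begin with, where the optimised structure has C6-C7 at 2.28 Å and O2-C4 at 2.27 Å at the transition state of path 1. For this path, O2-C4 and C6-C7 are about equally far along at the transition state of path 1. Now turn to path 2, whose saddle point has C6-C4 at 2.28 Å and O2-C7 at 2.67 Å at the transition state of path 2.

Set the two structures side by side and ask how evenly each one makes its bonds. The synchronicity at the transition state of path 1, 0.98, is larger than that at the transition state of path 2, 0.58. How far have the forming bonds come by then? The mean share of their change in bond order that the two forming bonds have made at the transition state of path 2, 17%, is smaller than that at the transition state of path 1, 26%, and the transition state is early in both paths.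

And what about the products that each path delivers? The reaction energy in electronic energy between the separate, relaxed molecules of the two sides at ωB97M-V/def2-TZVP//B3LYP-D3(BJ)/def2-SVP in the gas phase on path 2, -59.6 kcal/mol, is lower than that on path 1, -52.8 kcal/mol.

Finally, what of the method used for the geometries? The barrier in electronic energy above the separated molecules at B3LYP-D3(BJ)/def2-SVP in the gas phase on path 1, 4.8 kcal/mol, is higher than that on path 2, 0.7 kcal/mol.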